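Let us start with what the forecaster had in front of it: the two structures, the bonds that change, the level, the medium and the question asked, and not one number from the calculation. We write the reaction on the board: `C[C:8](C)=[C:1](O)/[C:2](C)=[C:6](/C)O>>C[C:8]1(C)[C:1](O)=[C:2](C)[C:6]1(C)O`.

On the left stands an open chain of four carbons, C8, C1, C2 and C6, with one double bond between C8 and C1 and another between C2 and C6. C8 bears two methyl groups, C1 a hydroxy group, C2 a methyl group, and C6 a methyl group and a hydroxy group. On the right the chain has closed into a ring of four carbons, and every substituent stays on its carbon. Reading across, C6-C8 forms, C1-C8 drops to a single bond, C1-C2 rises to a double bond and C6-C2 drops to a single bond.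

Now we follow the forecaster from those drawings. The forecaster reasoned that this would be an electrocyclic closure, with the ends of the chain turning to make the new sigma bond. It reasoned that the closure would run uphill, since a four-membered ring would be paid for with lost conjugation. It expected the hydroxy group on C6 to lose its conjugation on closing, and that loss should add to the climb. It expected the heavy substitution at the ends of the chain to ease the closure against the parent diene. The forecaster guessed that the balance would leave the barrier somewhat below that of the parent diene. The forecaster pictured C6-C8 as still long at the transition state. It reasoned that an uphill step would have a late transition state.

We turn to the calculation, and the terms come first. Let us fix them for every energy we write down: unless something else is named, an energy here is an electronic energy at ωB97M-V/def2-TZVP on geometries from B3LYP-D3(BJ)/def2-SVP in the gas phase, and a barrier is counted from the minimum at the reactant end of the path.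

We look at the path itself. The path has a single stage, with a single imaginary frequency of 335i cm-1.

How high is the climb? With the saddle point and the minima on both sides kept as optimised at B3LYP-D3(BJ)/def2-SVP, the barrier in electronic energy above the minimum at the reactant end of the path in the gas phase comes to 46.0 kcal/mol at B3LYP-D3(BJ)/def2-SVP, 49.4 kcal/mol at M06-2X/def2-TZVP and 48.0 kcal/mol at ωB97M-V/def2-TZVP. The blind forecast of 38.0 kcal/mol for the barrier in electronic energy above the minimum at the reactant end of the path at ωB97M-V/def2-TZVP//B3LYP-D3(BJ)/def2-SVP in the gas phase came out 10.0 kcal/mol too low. The closure as a whole comes with a reaction energy in electronic energy between the minima at the two ends of the path at ωB97M-V/def2-TZVP//B3LYP-D3(BJ)/def2-SVP in the gas phase that comes to 6.0 kcal/mol.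

How long is the new bond at the top of that climb? The optimised geometry has C6-C8 measuring 2.29 Å at the transition state. The forecast of 2.12 Å for C6-C8 came out 0.17 Å too short. The path then ends with C6-C8 measuring 1.61 Å at the product end of the path.

What are the electrons doing along the way? For this part of the board, the charges are IAO charges and the bond orders are of Wiberg's kind, in the IAO basis, at B3LYP-D3(BJ)/def2-SVP. At one end of the chain we note -0.09 e on C8 at the reactant end of the path beside -0.06 e on C8 at the transition state. At the other end we note 0.23 e on C6 at the reactant end of the path beside 0.26 e on C6 at the transition state.

Last we take the four bonds of the reaction. The new bond shows a bond order of 0.43 for C6-C8, and C6-C8 has covered 46% of the way to its product bond order. Along the old chain we find a bond order of 1.26 for C1-C8, a bond order of 1.46 for C1-C2 and a bond order of 1.24 for C6-C2. The blind forecast that the transition state would be late does not hold: this is a central transition state.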